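`COC(OC)[C:8]#[N+:7][S-:1].FC(F)(F)[C:2]#[CH:9]`

Two bonds have to be made here, and none has to be broken outright: C8-C2 forms between the carbon end of the nitrile sulfide and the substituted carbon of the alkyne, and S1-C9 forms between the sulfur end and the terminal carbon of the alkyne. The triple bonds C8-N7 and C2-C9 remain between the same atoms, and each drops from a triple bond in a reactant to a ring bond in the product. The whole change, with the reacting atoms labelled, is `COC(OC)[C:8]#[N+:7][S-:1].FC(F)(F)[C:2]#[CH:9]>>COC(OC)[c:8]1[n:7][s:1][cH:9][c:2]1C(F)(F)F`.

One reactant, `COC([C:8]#[N+:7][S-:1])OC`, is a nitrile sulfide: a chain of three atoms, C8, N7 and S1, with a triple bond from carbon to nitrogen and a single bond from nitrogen to sulfur. As drawn, N7 carries a formal positive charge and S1 a formal negative charge. Attached to C8 is a dimethoxymethyl group, a carbon bearing one hydrogen and two methoxy groups. The other reactant, `[CH:9]#[C:2]C(F)(F)F`, is a terminal alkyne. Its C9 carries a hydrogen, and its C2 carries a trifluoromethyl group.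

The product, `COC(OC)[c:8]1[n:7][s:1][cH:9][c:2]1C(F)(F)F`, is an isothiazole, a five-membered ring of one sulfur, one nitrogen and three carbons, and as drawn it has no formal charges. Going around the ring, S1 is bonded to N7 and C9, N7 to C8, C8 to C2, and C2 to C9. The dimethoxymethyl group stays on C8, the ring carbon next to N7. The trifluoromethyl group stays on C2, between C8 and C9, and the two groups stand on neighbouring ring carbons. The hydrogen stays on C9, the ring carbon next to S1.

For this reaction's class there is a card, counted over 59 reactions that we computed ourselves; as drawn, each is a 1,3-dipolar cycloaddition of a nitrile sulfide to an alkyne, and each has a path that joins its two ends; all of them are computed here along the path that bonds the substituted carbon of the alkyne to the carbon end of the dipole, and vary in the group on the nitrile sulfide's carbon and in the group on the triple bond. The level is ωB97M-V/def2-TZVP//B3LYP-D3(BJ)/def2-SVP in the gas phase, the energies are electronic, and a barrier counts from the separated molecules. From 5.0 kcal/mol to 13.3 kcal/mol run the middle eight tenths of the card's barriers; the median of all is 6.8 kcal/mol. As an estimate for a member left out, the median of the others has a mean absolute error of 3.2 kcal/mol; for 37% of the members it lies within two kcal/mol. Left out in its turn, this reaction is given 7.2 kcal/mol. The calculation gives a barrier of 5.4 kcal/mol. That lies inside the span of the card's middle eight tenths. At 1.8 kcal/mol too high, the estimate's miss is smaller than the card's mean error of 3.2 kcal/mol. At the saddle point, for C8-C2 the card's middle eight tenths run from 2.31 Å to 2.45 Å, the card's estimate is 2.40 Å, the calculated length 2.40 Å; for S1-C9 the card's middle eight tenths run from 2.55 Å to 2.75 Å, the card's estimate is 2.65 Å, the calculated length 2.70 Å. Judged by how far the bond changes have come, the transition state is early.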